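`C[N-:8][N+:3]#[C:2]C(F)(F)F.COB(OC)/[CH:6]=[CH:1]/C`

What happens to the bonds on the way from these two molecules to the ring?

Let us begin with the ring of five atoms in which the bonds change: C2, N3, N8, C1 and C6. It is built from the chain N8, N3, C2 of one molecule and the pair C6, C1 of the other. Here is the reaction as drawn: `C[N-:8][N+:3]#[C:2]C(F)(F)F.COB(OC)/[CH:6]=[CH:1]/C>>COB(OC)[C@@H:6]1[C:2](C(F)(F)F)=[N:3][N:8](C)[C@H:1]1C`. The step drawn here, read from left to right, is a 1,3-dipolar cycloaddition of a nitrile imine to an alkene.

Read the left side with care. In the nitrile imine, N8 carries a methyl group and a formal negative charge, and it is joined by a single bond to N3, which carries a formal positive charge. N3 is joined by a triple bond to C2, and C2 bears the trifluoromethyl group. In the alkene, C6 and C1 share a double bond. C6 bears a boron atom with two methoxy groups on it, and C1 bears a methyl group.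

On the right side, C2 is joined to C6 and N8 is joined to C1, so a ring closes. Two bonds form, C2-C6 and N8-C1. C6-C1 drops to a single bond. C2-N3 is drawn as a triple bond on the left and as a double bond on the right, and the formal charges on N8 and N3 are gone. The boron group stays on C6, the trifluoromethyl group stays on C2, and the two methyl groups stay on N8 and C1.

Two conventions hold from here on. Unless something else is named, barriers are counted from the complex of the two partners and given in electronic energy, in the gas phase, at B3LYP-D3(BJ)/def2-SVP. Bond orders are Wiberg bond orders in the IAO basis and charges are IAO charges.

Now look at the pairs C2 with C6 and N8 with C1. At 3% of the stretch of the path in which the bonds change, the electronic energy at B3LYP-D3(BJ)/def2-SVP in the gas phase is 4.6 kcal/mol above the complex of the two partners, with C2-C6 at 2.72 Å (bond order 0.05), N8-C1 at 2.71 Å (0.06).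

Where does the transition state lie? The transition state is reached at 34% of the stretch of the path in which the bonds change.

How high is that saddle point? The calculation gives a barrier of 7.4 kcal/mol above the complex of the two partners, in electronic energy at B3LYP-D3(BJ)/def2-SVP in the gas phase. Beside it stands a barrier of 9.5 kcal/mol above the complex of the two partners, in electronic energy at ωB97M-V/def2-TZVP//B3LYP-D3(BJ)/def2-SVP in the gas phase.

How far have the two forming bonds come at the transition state? The two forming bonds have made 22% of their change in bond order at the transition state, on average: by that measure (under 40% early, over 60% late) it is early; where it lies on the way, in per cent of the stretch, is another measure. Along the path the bonds change in one stage.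

Now turn to C2-C6 and N8-C1 once more. At 100% of the stretch of the path in which the bonds change, the electronic energy at B3LYP-D3(BJ)/def2-SVP in the gas phase is 42.0 kcal/mol below the complex of the two partners, with C2-C6 at 1.66 Å (bond order 0.91), N8-C1 at 1.55 Å (0.92). The point at 100% of that stretch is not the path's end: its energy stands 18.7 kcal/mol above the minimum at the product end of the path. The step comes with a -60.7 kcal/mol reaction energy between the minima at the two ends of the path, in electronic energy at B3LYP-D3(BJ)/def2-SVP in the gas phase.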